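What could the forecaster see? The structures, the bonds that change, the level and the medium. What could it not see? Any number of the calculation. I take the same seat and look at the drawing: `C1(/c2ccccc2NC1=O)=N\NC(c1[c:8]([cH:1][cH:7][cH:5]c1)[O:6][C:3](C)([CH:9]=[CH2:11])C)=O>>[CH:5]1C=C([C:8](=[O:6])[C@H:1]([CH:7]=1)[CH2:11][CH:9]=[C:3](C)C)C(N/N=C1\C(Nc2c1cccc2)=O)=O`

The left side comes first. O6 joins the ring carbon C8 to C3. C3 carries two methyl groups and C9, and C9 is doubly bonded to C11. C8 has two ring neighbours. One is C1, which bears a hydrogen. The other carries the acyl hydrazone group.

Now the right side. C11-C1 forms and C3-O6 breaks. That makes one new bond and one lost bond. O6-C8 becomes a double bond, so O6 is a carbonyl oxygen on the right. C9-C3 rises to a double bond, and C11-C9 becomes a single bond. In the ring, C1-C7 turns into a single bond and C7-C5 becomes a double bond. I commit to this reading.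

This is the Claisen rearrangement of an allyl aryl ether.

Now the forecaster's reasoning. The forecaster reasoned that the ring would give up its benzene character in the product. It reasoned that the barrier would pay for this loss. The forecaster thought the two methyl groups on C3 would stabilise positive charge and radical character there. It expected them to weaken the carbon-oxygen bond and to bring the barrier down. The forecaster expected a dissociative shape at the saddle point, with C3-O6 stretched. It reasoned that the terminal methylene C11 could bond to C1 at long range. The forecaster pictured a loose arrangement with both partial bonds long. It expected the acyl hydrazone group to have only a small net effect on the barrier.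

I turn to the energy. For what comes next, barriers start from the reactant-side minimum, as gas-phase electronic energy. The origin of energies and coordinates is a neural network potential, OrbMol v2.

How high is the climb? The computation yields a 31.0 kcal/mol barrier. The blind forecast of 31.0 kcal/mol for the barrier is exactly the calculated value. I note a 7.2 kcal/mol reaction energy, between the minima at either end as well. The barrier rests on one starting conformer.

Now the bonds. Wiberg bond orders were computed with GFN2-xTB. The saddle point shows a C3-O6 bond order of 0.22 at the transition state and a C11-C1 bond order of 0.30. Around the ring I read a C8-C1 bond order of 1.19, a C1-C7 bond order of 1.31 and a C7-C5 bond order of 1.54. Through O6 and the chain I read an O6-C8 bond order of 1.46, a C9-C3 bond order of 1.40 and a C11-C9 bond order of 1.50.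

I turn to distances. For the breaking bond, the calculation yields a C3-O6 length of 1.46 Å at the path's reactant end. Beside that picture I set C3-O6 at 2.20 Å at the saddle. The forecast of 2.40 Å for C3-O6 is 0.20 Å longer than the calculated value.

The forming bond remains. I set C11-C1 at 1.57 Å at the path's end next to C11-C1 at 2.22 Å at the transition state. The guess of 2.45 Å for C11-C1 is 0.23 Å longer than the calculated value. The potential aims to copy ωB97M-V in def2-TZVPD. The energy of the saddle point was lowered by three tenths of a kcal/mol, a correction fitted to DFT on similar steps. The drawing leaves out a hydrogen bond from a hydrogen on nitrogen to O6, present at the transition state and at the end.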